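How high is the barrier when the ring systems of these molecules turn about the bond that joins them? OrbMol v2 (a neural network potential) gave the structures and energies. The answer starts from the drawings. `[cH:3]1[c:7]([c:10]2c(n1C(C)(C)C)ncnc2[NH2:2])-[c:8]1[cH:9]ncc2[c:1]1[cH:5]ccc2`, molecule A, has a five-membered ring fused to a six-membered ring with two ring nitrogens. A tertiary butyl group sits on the nitrogen of the five-membered ring, an amino group sits on the carbon bonded to C10, and C7 carries, through C8, an isoquinoline group. `c1(-c2cscc2)c(n2n[cH:18][c:15](-[c:11]3[cH:12]ccc4[c:13]3cccc4)[c:17]2[n:14]c1)O`, molecule B, has a five-membered ring with two ring nitrogens, fused to a six-membered ring that carries a hydroxy group and a thiophene ring, and C15 carries, through C11, a naphthalene group. Each shows the passage of two joined aromatic rings through one plane. In both, the axis runs from a carbon of a five-membered ring to a carbon of a six-membered ring, and both partners belong to fused pairs of rings. Next to the axis of molecule A, C9 bears a hydrogen, C1 belongs to a fused ring, C3 bears a hydrogen and C10 belongs to a fused ring. Next to the axis of molecule B, C17 belongs to a fused ring, C18 bears a hydrogen, C13 belongs to a fused ring and C12 bears a hydrogen. The edges differ there: beyond C10 of molecule A stands the amino group with H2, whereas C17 of molecule B is bonded directly to the ring nitrogen N14, which carries no hydrogen. These molecules differ in more than the groups next to the axis. To estimate each barrier, read which edge atoms meet as the rings come into line. Molecule A goes first. Going through the plane brings C1 of molecule A past C3 and C9 past C10. The twist about C8-C7 of molecule A is about 65° at the start, 9° in the transition structure and about 60° at the end. At the saddle point the torsion C1-C8-C7-C10 of molecule A comes to 170°. At the saddle point, where C1 of molecule A meets C3, H5···H3 is down to 1.85 Å, and at the saddle point, where C9 of molecule A meets C10, H9···H2 is down to 1.83 Å. The angle C8-C7-C3 of molecule A reads 124° at the saddle, against 126° at the start and 126° at the end. The potential stands in for ωB97M-V with def2-TZVPD. C8-C7 of molecule A keeps the value 1.48 Å from start to end. Barriers start from the first minimum, as gas-phase electronic energy. The computation returns a barrier of 15.0 kcal/mol for molecule A. Each barrier comes from one starting conformer only. The end of molecule A lies at 0.1 kcal/mol against the start, which counts as level. The second case runs along the same lines. Going through the plane brings C17 of molecule B past C12 and C18 past C13. The twist of one ring against the other of molecule B goes from about 50° at the start to 0° in the transition state and to about 45° at the end. At the saddle point, where C17 of molecule B meets C12, N14···H12 is down to 2.13 Å. The second path passes through a saddle point 5.5 kcal/mol above the start for molecule B. One way over the top was located per molecule, and others may exist. The end of molecule B lies at 0.0 kcal/mol against the start, which counts as level. The barrier of molecule A is 9.5 kcal/mol higher than that of molecule B.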